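Start with the rings of compound P, `Cc1ccc2cc[cH:6][c:8](-[n:2]3[c:4](SCC(=O)Nc4ccc(S(N)(=O)=O)cc4Cl)nn[c:7]3[CH3:1])[c:5]2n1`. A five-membered triazole ring is joined through its N2 to C8 of a quinoline, a benzene ring fused to a pyridine ring, and that pyridine ring carries a methyl group at its far end. From the triazole a chain runs out through an amide to a benzene ring that holds a chlorine and a sulfonamide.

Compound Q, `Cc1ccccc1-c1nc[n:11][c:9]2c1[nH][c:17](=[S:10])[n:14]2-[c:18]1[c:12]([CH3:13])ccc[c:16]1[CH3:15]`, is built differently. Its core is a five-membered ring fused to a pyrimidine, a purine-type skeleton, and a methylphenyl ring hangs from the pyrimidine. N14 of the five-membered ring carries C18 of a separate benzene ring.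

In each the step is a biaryl-type turn through the plane. Both axes have the same make-up: a ring nitrogen of a five-membered ring bonded to a ring carbon of a six-membered ring. The drawings part at the fusion, which lies on the carbon side in compound P and on the nitrogen side in compound Q. Each ring offers a pair of flanking atoms, and on the way through the plane every flank on one ring has to slide past a flank on the other. Keep the drawing in front of you and read those flanks first. Both energies and geometries stem from OrbMol v2, a neural network potential.

Take compound P first. Next to the axis of compound P, C7 bears a methyl group, C4 bears a sulfur substituent, C5 belongs to a fused ring and C6 bears a hydrogen. In the flat form of compound P C7 lines up with C6, and C4 with C5. Picture the rings coming round until they share a plane. At the transition state the twist about N2-C8 of compound P comes to 6°; it is about 80° in the form it leaves and about 70° in the form it reaches. Where C7 of compound P passes C6, the nearest approach is H1···H6 at 1.89 Å. Now for the cost of the turn. Barriers count from the starting form, as gas-phase electronic energy. The turn in this molecule crosses a saddle point 22.6 kcal/mol above the start for compound P. Each barrier comes from one starting conformer only. Then the rings carry on round to the other side. The end of compound P lies 1.8 kcal/mol above the start.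

Turn now to compound Q. Next to the axis of compound Q, C9 belongs to a fused ring, C17 bears a sulfur substituent, C12 bears a methyl group and C16 bears a methyl group. At the saddle point C9 of compound Q faces C16 and C17 faces C12. The twist about N14-C18 of compound Q is about 90° in the form it leaves, 8° in the transition structure and about 90° in the form it reaches. Each flank leaves its mark on the passage through the plane. Where C9 of compound Q passes C16, N11···H15 closes to 2.41 Å in the transition structure. Where C17 of compound Q passes C12, the nearest approach is S10···H13 at 2.68 Å. Look also at the hinge itself, where the bond and the angles tell their part of the story. N14-C18 of compound Q moves from 1.43 Å through 1.44 Å at the saddle point to 1.43 Å. The angle C17-N14-C18 of compound Q moves from 125° through 129° in the transition structure to 125°. At the saddle point the dihedral angle C9-N14-C18-C12 of compound Q comes to 170°. Here the turn asks for a climb of 44.9 kcal/mol to the saddle point for compound Q. End minus start of compound Q is 0.0 kcal/mol, too little to call one the lower. Each molecule has a single located saddle point here, and more may exist.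

Set the two side by side. Compound P passes over a barrier 22.3 kcal/mol lower than that of compound Q. Both numbers came from the same procedure, run on the same kind of turn. These molecules differ in more than the groups next to the axis. One last word on where the figures come from. The potential imitates ωB97M-V in def2-TZVPD.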